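`CCC(=O)[C@H:7]1[CH2:6][C:4](C(F)(F)F)=[N:2]1>>CCC(=O)/[CH:7]=[N:2]/[C:4](C(F)(F)F)=[CH2:6]`

`Fc1cc(F)cc([C@@H:7]2[CH2:6][C:4](C(F)(F)F)=[N:2]2)c1>>Fc1cc(F)cc(/[CH:7]=[N:2]/[C:4](C(F)(F)F)=[CH2:6])c1`

The two reactions drawn here belong to one class: read from left to right, each is a four-electron ring opening of a 1-azetine.

The single change between the two structures is the group on C7: the propanoyl member carries a propanoyl group there, joined through its carbonyl carbon, and the 3,5-difluorophenyl member carries a benzene ring with two fluorine atoms, joined through a ring carbon. Each reactant is a four-membered ring of three carbons and one nitrogen. Going round the ring, C7 holds one hydrogen and the varied group and is bonded to C6 and N2. C6 is a methylene carbon, and C4 bears a trifluoromethyl group and is double-bonded to N2. The reaction is the same in both members. C6-C7 breaks, and that is the one bond marked as breaking; no bond forms between atoms that were unbonded. C6-C4 rises to a double bond, N2-C7 rises to a double bond, and C4-N2 drops to a single bond. The varied group therefore sits directly on a reacting atom, C7, which is one end of the breaking bond and one end of the new double bond to N2. Each product is an open chain: a terminal methylene carbon, C6, double-bonded to C4; C4, still bearing the trifluoromethyl group, singly bonded to N2; and N2 double-bonded to C7, which keeps its hydrogen and the varied group.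

No lower barrier is named where the two lie within 1.0 kcal/mol; no structure is optimised anew in the solvent model: the geometries are the gas-phase ones; for either member a barrier is the height above the reactant at its lowest located minimum; the kind of energy and the level stay the same throughout: electronic energy, at B3LYP-D3(BJ)/def2-SVP.

In the gas phase one finds a barrier of 31.7 kcal/mol for the propanoyl member and of 26.7 kcal/mol for the 3,5-difluorophenyl member, a gap of 5.0 kcal/mol with the 3,5-difluorophenyl member as the lower.

The propanoyl member comes to a barrier of 31.6 kcal/mol in a conductor-like polarizable continuum model of toluene, the 3,5-difluorophenyl member to one of 26.7 kcal/mol: the two lie 4.9 kcal/mol apart, and the 3,5-difluorophenyl member has the lower barrier.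

The propanoyl member's barrier moves by -0.1 kcal/mol from the gas phase to the conductor-like model of toluene, the 3,5-difluorophenyl member's by 0.0 kcal/mol; the 3,5-difluorophenyl member's barrier less the propanoyl member's makes a gap of -5.0 kcal/mol before the change and of -4.9 kcal/mol after, a move of 0.1 kcal/mol.

Over 399 counted pairs, made of 336 reactions of this class, the same change of medium moves a barrier by 0.2 kcal/mol in the median and a pair's gap by 0.2 kcal/mol, sizes without sign; eight of ten gaps move by 0.5 kcal/mol or less; among the 266 pairs with a called gap in the gas phase the order is the same in the conductor-like model of toluene for 256, the other way round for none and too close to call for 10; this pair is one of those counted.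

Where a further pair of the class comes in, what the gap is in the gas phase serves as the estimate in the conductor-like model of toluene, and eight of ten stay within 0.5 kcal/mol of that; a single barrier moves no further here than a gap: 0.2 kcal/mol in the median against 0.2 kcal/mol; what is counted is what the change of medium does to a pair's gap, not the error of the continuum model.

This pair's gap moves by 0.1 kcal/mol, within the allowance of 0.5 kcal/mol; the order of the two holds, with the 3,5-difluorophenyl member the lower in the gas phase as in the conductor-like model of toluene.

How often such an estimate holds was counted on some computed cases of the class; for further cases it may hold less often.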